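Bonds to make and break in `Clc1ccccc1[C:2](=[O:6])[SiH3:3]>>Clc1ccccc1[C:2][O:6][SiH3:3]`: Si3-O6 forms and Si3-C2 breaks. The step drawn here, read from left to right, is a 1,2-shift of silicon from carbon to oxygen in an acylsilane. C2 is the carbonyl carbon of the reactant, with three neighbours: O6 by a double bond, Si3 by a single bond, and a carbon of the benzene ring. Si3 carries three hydrogens besides C2. Chlorine stands on the ring carbon ortho to the one that bears C2. O6 is terminal in the reactant, bonded to C2 alone. In the product, O6 has two partners, C2 and Si3, and C2-O6 drops to a single bond. C2 has two neighbours in the product, O6 and the ring carbon, and bears no hydrogen. That is a carbene carbon, and the product is a siloxycarbene. Neither structure carries a formal charge. All barriers rest on electronic energies from B3LYP-D3(BJ)/def2-SVP; as its zero a barrier has the reactant at its lowest located minimum; nothing was optimised in a solvent model: the gas-phase geometries are kept, and the energy in such a model is computed on them as they are. From the gas phase to a conductor-like polarizable continuum model of acetonitrile this step's barrier goes from 35.2 kcal/mol to 35.4 kcal/mol: the change of medium shifts the barrier by +0.2 kcal/mol. With 105 steps of this class counted, a median shift of +1.0 kcal/mol is found, and a span of +0.2 kcal/mol to +1.7 kcal/mol for eight of ten; this step, itself counted, lies at the lower edge of that span. For a further step that belongs to this class, the estimate of the barrier in the conductor-like model of acetonitrile is the value in the gas phase plus 1.0 kcal/mol, in most cases within 0.8 kcal/mol, the span's greatest distance from the median; the margin takes up the spread of the shift: how near a continuum model comes to a real solvent is another matter; the margin of this class is larger than half of its median shift (0.8 kcal/mol against 1.0 kcal/mol): in eight of ten counted steps the barrier shifts the same way, by +0.2 kcal/mol at one end and +1.7 kcal/mol at the other. Carried out on this step, the rule gives 35.2 kcal/mol plus 1.0 kcal/mol, that is 36.2 kcal/mol, beside 35.4 kcal/mol computed in the conductor-like model of acetonitrile, a distance of 0.8 kcal/mol, inside the margin; had nothing been added, only 0.2 kcal/mol would lie between the two: this step is served better without the rule.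

How often such an estimate holds was counted on some computed cases of the class; for further cases it may hold less often.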